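The question is which bonds change in the step `O=[N+]([O-])c1cccc([CH2:3][C:1]Cl)c1>>O=[N+]([O-])c1cccc(/[CH:3]=[CH:1]/Cl)c1`, and what barrier that step carries. In the reactant `O=[N+]([O-])c1cccc([CH2:3][C:1]Cl)c1`, C1 holds a chlorine atom and is joined to C3, and these two neighbours are all that C1 has. C3 is a methylene carbon: it holds H3, a second hydrogen, C1 and a six-membered benzene ring. The ring also bears a nitro group, meta to the ring carbon that holds C3, with one ring carbon standing between the two substituted positions. The nitrogen of that group carries a formal positive charge and one of its oxygens a formal negative charge, and the molecule as a whole is neutral. The step drawn here, read from left to right, is a 1,2-shift of hydrogen in a singlet carbene. The atom that changes place is H3, and it passes between two carbons that are already bonded to each other. The H3-C3 bond breaks. The H3-C1 bond forms, on the carbon that holds the chlorine atom. The C3-C1 bond rises to a double bond. C1 goes from two neighbours to three, and C3 from four neighbours to three. The ring, the nitro group and the carbon-chlorine bond stand as drawn on both sides of the arrow. The product `O=[N+]([O-])c1cccc(/[CH:3]=[CH:1]/Cl)c1` has its new double bond between C3 and C1: C3 now bears the ring and one hydrogen, C1 bears the chlorine atom and the former H3, and the ring and the chlorine atom are drawn trans across that bond. Both barriers are electronic energies in the gas phase, counted from the reactant at its lowest located minimum, on geometries from B3LYP-D3(BJ)/def2-SVP. +1.3 kcal/mol: by so much this step's barrier moves from B3LYP/def2-SVP, 7.9 kcal/mol, to B3LYP-D3(BJ)/def2-SVP, 9.2 kcal/mol. For that change the class's median is +0.3 kcal/mol over 117 steps computed alike; eight of ten lie between 0.0 kcal/mol and +1.3 kcal/mol; this step lies at the upper edge of that span. A small median move, +0.3 kcal/mol: what counts on a next step of this class computed alike is the allowance, 1.0 kcal/mol around the barrier at B3LYP/def2-SVP with the median added: it held in eight of ten or more of these steps. On this step itself 7.9 kcal/mol with the median added gives 8.2 kcal/mol, 1.0 kcal/mol from the 9.2 kcal/mol at B3LYP-D3(BJ)/def2-SVP: within that allowance; without the median added the miss is 1.3 kcal/mol; this step is one of the 117 steps counted.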